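`O=[C:2]([N:8]=[N+:1]=[N-:3])[c:6]1cccc(C2CCC2)c1`

A: Start at C2. It carries the oxygen, the azide chain through N8, and the benzene ring through C6. That ring has a cyclobutyl group meta to C6.

B: And the azide chain?

A: N8 is bonded to C2 and N1; N1 bears the positive formal charge and N3 the negative one. The step as drawn is `O=[C:2]([N:8]=[N+:1]=[N-:3])[c:6]1cccc(C2CCC2)c1>>[N:3]#[N:1].O=[C:2]=[N:8][c:6]1cccc(C2CCC2)c1`.

B: Which bonds have to change?

A: C6-N8 forms, while C6-C2 and N8-N1 break. The aryl group passes from C2 to N8, and N1 and N3 leave as a nitrogen molecule. N1-N3 rises to a triple bond, and C2-N8 rises to a double bond, giving the isocyanate on the right.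

B: As drawn, from left to right, this step is a Curtius rearrangement.

A: Two things are open. How high is the barrier, and what is the reaction energy? A third question is how far each number differs from level to level.

B: Where do the structures come from?

A: The saddle point and the minima on both sides were optimised at B3LYP-D3(BJ)/def2-SVP, and every other level is a single point on those geometries. Barriers are counted from the reactant at its lowest located minimum; unless something else is named they are given in electronic energy, in the gas phase, at B3LYP-D3(BJ)/def2-SVP.

B: What comes out at the geometry's own level?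

A: The calculation gives a 41.1 kcal/mol barrier in electronic energy above the reactant at its lowest located minimum at B3LYP-D3(BJ)/def2-SVP in the gas phase. The step comes with a reaction energy of -43.7 kcal/mol in electronic energy between the separate, relaxed molecules of the two sides at B3LYP-D3(BJ)/def2-SVP in the gas phase.

B: Now B3LYP-D3(BJ)/6-31G(d)?

A: The single points there yield a 35.9 kcal/mol barrier in electronic energy above the reactant at its lowest located minimum at B3LYP-D3(BJ)/6-31G(d)//B3LYP-D3(BJ)/def2-SVP in the gas phase. For the two sides they yield a reaction energy of -43.9 kcal/mol in electronic energy between the separate, relaxed molecules of the two sides at B3LYP-D3(BJ)/6-31G(d)//B3LYP-D3(BJ)/def2-SVP in the gas phase. Going from B3LYP-D3(BJ)/def2-SVP to B3LYP-D3(BJ)/6-31G(d)//B3LYP-D3(BJ)/def2-SVP, in electronic energy in the gas phase, lowers the barrier, counted from the reactant at its lowest located minimum, by 5.2 kcal/mol.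

B: And M06-2X/6-31G(d), on the same basis set?

A: Here the step has a 37.8 kcal/mol barrier in electronic energy above the reactant at its lowest located minimum at M06-2X/6-31G(d)//B3LYP-D3(BJ)/def2-SVP in the gas phase. Its two sides are separated by a reaction energy of -49.2 kcal/mol in electronic energy between the separate, relaxed molecules of the two sides at M06-2X/6-31G(d)//B3LYP-D3(BJ)/def2-SVP in the gas phase. Going from B3LYP-D3(BJ)/def2-SVP to M06-2X/6-31G(d)//B3LYP-D3(BJ)/def2-SVP, in electronic energy in the gas phase, lowers the barrier, counted from the reactant at its lowest located minimum, by 3.3 kcal/mol.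

B: What about the triple-zeta basis set, with PBE0-D3(BJ)/def2-TZVP?

A: This single point comes to a 39.2 kcal/mol barrier in electronic energy above the reactant at its lowest located minimum at PBE0-D3(BJ)/def2-TZVP//B3LYP-D3(BJ)/def2-SVP in the gas phase. Beside it stands a reaction energy of -43.5 kcal/mol in electronic energy between the separate, relaxed molecules of the two sides at PBE0-D3(BJ)/def2-TZVP//B3LYP-D3(BJ)/def2-SVP in the gas phase. Going from B3LYP-D3(BJ)/def2-SVP to PBE0-D3(BJ)/def2-TZVP//B3LYP-D3(BJ)/def2-SVP, in electronic energy in the gas phase, lowers the barrier, counted from the reactant at its lowest located minimum, by 1.8 kcal/mol.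

B: And the last one, ωB97M-V/def2-TZVP?

A: On the same geometries, the step shows a 32.0 kcal/mol barrier in electronic energy above the reactant at its lowest located minimum at ωB97M-V/def2-TZVP//B3LYP-D3(BJ)/def2-SVP in the gas phase. With it comes a reaction energy of -52.8 kcal/mol in electronic energy between the separate, relaxed molecules of the two sides at ωB97M-V/def2-TZVP//B3LYP-D3(BJ)/def2-SVP in the gas phase. Going from B3LYP-D3(BJ)/def2-SVP to ωB97M-V/def2-TZVP//B3LYP-D3(BJ)/def2-SVP, in electronic energy in the gas phase, lowers the barrier, counted from the reactant at its lowest located minimum, by 9.1 kcal/mol.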